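Notes to self, on what "the barrier" means for this pair. Start with the drawn structures. In `CC(C)[C:4](C)=[C:2]=O`, C4 carries a methyl and an isopropyl group, and C2 is the carbonyl end of the C4-C2 double bond. In `CO[C:8](C)=[C:5]=O`, C8 carries a methyl and a methoxy group, and C5 is the carbonyl end of the C8-C5 double bond. In `CO[C@:8]1(C)[C:2](=O)[C@:4](C)(C(C)C)[C:5]1=O`, C4-C5 and C2-C8 are new bonds. C4-C2 drops to a single bond, and C8-C5 drops to a single bond. The product ring has four atoms.

As drawn, from left to right, this step is a [2+2] cycloaddition of two ketenes to a cyclobutane-1,3-dione.

This step has one saddle point. What number belongs to it? Which kind of energy does that number carry, and where does the count start?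

Convention for these notes: unless something else is named, an energy here is an electronic energy at ωB97M-V/def2-TZVP on geometries from B3LYP-D3(BJ)/def2-SVP in the gas phase, and a barrier is counted from the separated molecules. The reference figure for this saddle point is a 10.4 kcal/mol barrier in electronic energy above the separated molecules at ωB97M-V/def2-TZVP//B3LYP-D3(BJ)/def2-SVP in the gas phase.

Now go through the kinds of energy in turn. With the vibrational zero point included, the calculation has a 12.0 kcal/mol barrier in electronic energy with zero-point energy above the separated molecules at ωB97M-V/def2-TZVP//B3LYP-D3(BJ)/def2-SVP in the gas phase.

The enthalpy of activation is the difference in enthalpy between the transition state and its starting point, with zero-point and thermal terms included on top of the electronic energy.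

For this step, that quantity comes out as an 11.1 kcal/mol barrier in enthalpy above the separated molecules at ωB97M-V/def2-TZVP//B3LYP-D3(BJ)/def2-SVP in the gas phase. The next entry is a 26.4 kcal/mol barrier in free energy (harmonic, 1 atm) above the separated molecules at ωB97M-V/def2-TZVP//B3LYP-D3(BJ)/def2-SVP in the gas phase. The treatment of the low modes comes next, and here the calculation has a 26.5 kcal/mol barrier in free energy (low modes after Grimme, 1 atm) above the separated molecules at ωB97M-V/def2-TZVP//B3LYP-D3(BJ)/def2-SVP in the gas phase. The standard state is the remaining switch, with a 24.5 kcal/mol barrier in free energy (harmonic, 1 M) above the separated molecules at ωB97M-V/def2-TZVP//B3LYP-D3(BJ)/def2-SVP in the gas phase and a 24.6 kcal/mol barrier in free energy (low modes after Grimme, 1 M) above the separated molecules at ωB97M-V/def2-TZVP//B3LYP-D3(BJ)/def2-SVP in the gas phase as its two entries.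

Now the starting point. Where else can the count begin for two partners? The calculation places the saddle point at a 15.8 kcal/mol barrier in electronic energy above the complex of the two partners at ωB97M-V/def2-TZVP//B3LYP-D3(BJ)/def2-SVP in the gas phase. The free-energy entry from that zero is a 20.8 kcal/mol barrier in free energy (harmonic, 1 atm) above the complex of the two partners at ωB97M-V/def2-TZVP//B3LYP-D3(BJ)/def2-SVP in the gas phase, and the entry with Grimme's low modes is an 18.8 kcal/mol barrier in free energy (low modes after Grimme, 1 atm) above the complex of the two partners at ωB97M-V/def2-TZVP//B3LYP-D3(BJ)/def2-SVP in the gas phase.

How far apart do the two zeros lie? Counted from the complex of the two partners the barrier in electronic energy at B3LYP-D3(BJ)/def2-SVP in the gas phase is 7.4 kcal/mol higher than counted from the separated molecules. Keep basis-set superposition in mind: with a double-zeta basis, partners that sit close use each other's basis functions, so the complex and the saddle point both come out a few kcal/mol too low relative to the separated molecules.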